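Start at the reacting atoms in `N#Cc1ccc([C:9]2=[C:6](C#N)[C@@H:8]3O[C@H:4]2[CH:5]=[CH:2]3)cc1>>N#Cc1ccc([C:9]#[C:6]C#N)cc1.o1[cH:4][cH:5][cH:2][cH:8]1`: C9 carries a para-cyanophenyl ring, C6 carries a cyano group, and these two carbons share a ring double bond. The step drawn here, read from left to right, is a retro-Diels-Alder loss of an alkyne from a 7-oxanorbornadiene to a furan.

Next door, C4 and C8 each hold one hydrogen and the bridging oxygen, with C4 bonded to C9 and C8 bonded to C6. C5 and C2 each hold one hydrogen and share the other ring double bond, with C5 on C4 and C2 on C8.

Left side, one molecule: `N#CC1=C(c2ccc(C#N)cc2)[C@@H]2C=C[C@H]1O2`, which is bicyclic, a six-membered carbocycle spanned by a one-atom oxygen bridge. Right side, two molecules. One is the alkyne `N#CC#Cc1ccc(C#N)cc1`, with a cyano group on one alkyne carbon and the para-cyanophenyl ring on the other. The other is the furan `c1ccoc1`, a five-membered ring of four carbons and one oxygen.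

Two bonds break: C4-C9 and C8-C6. Keep them apart in the notes: C4-C9 ends at the carbon with the aryl ring, C8-C6 at the carbon with the cyano group. No bond forms between atoms that were unbonded; what is new on the product side is bond order. C6-C9 rises to a triple bond. C4-C5 rises to a double bond, and C2-C8 rises to a double bond. C5-C2 drops to a single bond. In the alkyne, C6 has two neighbours, C9 and the cyano carbon, and C9 has two, C6 and the aryl ring carbon.

The geometries come from B3LYP-D3(BJ)/def2-SVP and stay the same at both levels; by reaction energy is meant the difference between the separate, relaxed molecules of the two sides; the energies are electronic, in the gas phase. The reaction energy of this step is 14.3 kcal/mol at B3LYP-D3(BJ)/def2-SVP, 10.5 kcal/mol at B3LYP-D3(BJ)/def2-TZVP; that is a shift of -3.8 kcal/mol. In this class, with 242 steps counted, the shift has its median at -4.5 kcal/mol; -6.1 kcal/mol to -3.8 kcal/mol holds eight of ten; this step, one of those counted, lies at the upper end of that span. Given a further step of the class, the estimate of the reaction energy at B3LYP-D3(BJ)/def2-TZVP is the value at B3LYP-D3(BJ)/def2-SVP less 4.5 kcal/mol, usually to within 1.6 kcal/mol, that span's farthest reach from its median; the margin tells how well the one level can stand in for the other in this class, not how accurate either is. Worked on this step, 14.3 kcal/mol less 4.5 kcal/mol makes 9.8 kcal/mol, against 10.5 kcal/mol at B3LYP-D3(BJ)/def2-TZVP, a gap of 0.7 kcal/mol, inside the margin.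

How often such an estimate holds was counted on some computed cases of the class; for further cases it may hold less often.

With the geometries unchanged, a better level, ωB97M-V/def2-TZVP, gives this step a reaction energy of +18.4 kcal/mol.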